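`Clc1ccc([CH:2]=[N+:4]=[N-:6])cc1.FC(F)(F)C[C:7]#[CH:1]`

I read the groups off the drawing. C2 carries one hydrogen and a chlorophenyl ring, and it ends the diazo chain C2, N4, N6. C7 carries a trifluoroethyl group. C1 carries one hydrogen and ends the alkyne. Here is the step: `Clc1ccc([CH:2]=[N+:4]=[N-:6])cc1.FC(F)(F)C[C:7]#[CH:1]>>FC(F)(F)C[C:7]1=[CH:1][N:6]=[N:4][C@H:2]1c1ccc(Cl)cc1`. The step drawn here, read from left to right, is a 1,3-dipolar cycloaddition of a diazo compound to an alkyne.

Two bonds form, C2-C7 and N6-C1. C2-N4 drops to a single bond, and C1-C7 drops from a triple to a double bond. The new ring holds five atoms: C2, N4, N6, C1 and C7. C2 becomes a stereocentre in that ring.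

What would one expect from these structures alone? The forecaster reasoned that the aryl diazo compound was a fairly reactive dipole. It thought the para chlorine would withdraw mildly and leave the carbon end nucleophilic. The forecaster reasoned that the trifluoroethyl group would lower the alkyne orbitals somewhat. It expected the methylene spacer to weaken that pull. It judged the alkyne to lack a strong activating group and guessed one barrier value from that. It reasoned that trading pi bonds for sigma bonds would be strongly exothermic. It expected the lost aryl conjugation with the dipole to temper that gain.

Now I need a height for the climb. I fix the convention: unless the sentence names something else, read every energy as electronic energy at ωB97M-V/def2-TZVP on geometries from B3LYP-D3(BJ)/def2-SVP in the gas phase and every barrier as measured from the separated molecules. The calculation gives a barrier of 14.9 kcal/mol at ωB97M-V/def2-TZVP//B3LYP-D3(BJ)/def2-SVP in the gas phase, in electronic energy, above the separated molecules. The blind forecast of 15.0 kcal/mol for the barrier in electronic energy above the separated molecules at ωB97M-V/def2-TZVP//B3LYP-D3(BJ)/def2-SVP in the gas phase lies 0.1 kcal/mol over the calculated value and counts as a hit.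

Where do I count from? The path starts at a complex of the two partners, a minimum of its own. From that zero I get a barrier of 21.9 kcal/mol at ωB97M-V/def2-TZVP//B3LYP-D3(BJ)/def2-SVP in the gas phase, in electronic energy, above the complex of the two partners. Counted from the complex of the two partners the barrier in electronic energy at B3LYP-D3(BJ)/def2-SVP in the gas phase is 8.8 kcal/mol higher than counted from the separated molecules. The depth of the complex is no sharp number here: in a double-zeta basis close partners borrow each other's basis functions, and that lowers both the complex and the transition state by a few kcal/mol against the separated molecules.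

I leave the starting point there and turn to the method. The geometries stay fixed now. With the saddle point and the minima on both sides kept as optimised at B3LYP-D3(BJ)/def2-SVP, the barrier in electronic energy above the separated molecules in the gas phase comes to 10.2 kcal/mol at B3LYP-D3(BJ)/def2-SVP, 8.4 kcal/mol at B3LYP-D3(BJ)/6-31G(d), 14.0 kcal/mol at B3LYP-D3(BJ)/def2-TZVP, 13.5 kcal/mol at ωB97X-D/def2-SVP and 14.9 kcal/mol at ωB97M-V/def2-TZVP. I take the shifts one at a time. Set against B3LYP-D3(BJ)/def2-SVP, B3LYP-D3(BJ)/6-31G(d)//B3LYP-D3(BJ)/def2-SVP lowers the barrier, counted from the separated molecules, by 1.8 kcal/mol; both barriers are in electronic energy in the gas phase. Next, set against B3LYP-D3(BJ)/def2-SVP, B3LYP-D3(BJ)/def2-TZVP//B3LYP-D3(BJ)/def2-SVP raises the barrier, counted from the separated molecules, by 3.8 kcal/mol; both barriers are in electronic energy in the gas phase. Then, set against B3LYP-D3(BJ)/def2-SVP, ωB97X-D/def2-SVP//B3LYP-D3(BJ)/def2-SVP raises the barrier, counted from the separated molecules, by 3.3 kcal/mol; both barriers are in electronic energy in the gas phase.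

Where does the step lead? The path closes with a -47.6 kcal/mol reaction energy at ωB97M-V/def2-TZVP//B3LYP-D3(BJ)/def2-SVP in the gas phase, in electronic energy, between the minima at the two ends of the path. Beside it stands a -43.0 kcal/mol reaction energy at B3LYP-D3(BJ)/def2-SVP in the gas phase, in electronic energy, between the minima at the two ends of the path. I also note a -54.5 kcal/mol reaction energy at ωB97M-V/def2-TZVP//B3LYP-D3(BJ)/def2-SVP in the gas phase, in electronic energy, between the separate, relaxed molecules of the two sides. On the reaction energy, the blind forecast of -45.0 kcal/mol for the reaction energy in electronic energy between the separate, relaxed molecules of the two sides at ωB97M-V/def2-TZVP//B3LYP-D3(BJ)/def2-SVP in the gas phase lies 9.5 kcal/mol over the calculated value.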